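`c1c[c:2]([S@@+:1]([CH2-:7])[CH2:5][CH3:6])ccn1`

The bonds to settle are H6-C7, H6-C6 and C5-S1, in this reaction: `c1c[c:2]([S@@+:1]([CH2-:7])[CH2:5][CH3:6])ccn1>>c1c[c:2]([S:1][CH3:7])ccn1.[CH2:5]=[CH2:6]`.

The step drawn here, read from left to right, is an alpha',beta elimination of a free sulfonium ylide over five centres, the ylide carbon taking the beta hydrogen, giving an alkene and a sulfide.

What does each side hold? The left side is one molecule, `[CH2-:7][S@@+:1]([CH2:5][CH3:6])[c:2]1ccncc1`: a pyridine ring whose carbon C2, para to the ring nitrogen, carries the sulfonium sulfur S1. The right side holds two molecules, the sulfide `CSc1ccncc1` and ethene `C=C`.

Which bonds are new on the product side, and which are gone? H6-C7 is the new bond, joining the migrating hydrogen to the ylide carbon. H6-C6 is gone from the ethyl group, and C5-S1 is gone as well, which separates that group from the sulfur. C6-C5 rises to a double bond, and these two carbons make up the ethene.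

What sits at the reacting atoms? S1 carries a formal positive charge and C7 a formal negative charge, and both molecules on the right are drawn neutral. C7 bears two hydrogens on the left and three on the right, the former H6 among them, and ends as a methyl group. C6 is the methyl end of the ethyl group, with H6 as one of its three hydrogens, and C5 is the methylene end, bound to S1. On the right, C5 and C6 each bear two hydrogens. S1 is drawn as a stereocentre on the left, and the sulfide on the right is drawn with none.

Geometries, harmonic frequencies and energies are all computed at B3LYP-D3(BJ)/def2-SVP in the gas phase; for both reaction energies the reactant side's energy is taken off the product side's: a difference between the separate, relaxed molecules of the two sides; the class is one in which one molecule becomes two.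

For this step the calculation gives a reaction energy of -31.2 kcal/mol in electronic energy and of -32.7 kcal/mol with zero-point energy: its correction is -1.5 kcal/mol.

The correction is a change in zero-point energy, the energy that every vibration keeps even at absolute zero: one molecule ends as two, so some vibrations have turned into free motion, and the product side holds less zero-point energy.

Over all 8,144 computed steps in which one molecule becomes two, whatever their class, none larger than 24 non-hydrogen atoms, the corrections centre on a median of -3.8 kcal/mol, with four in five between -5.0 kcal/mol and -2.4 kcal/mol; without a class to go by, the estimate is the electronic reaction energy less 3.8 kcal/mol, give or take 1.4 kcal/mol.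

Set apart as this class, 50 counted steps show a median correction of -1.2 kcal/mol, with -1.7 kcal/mol to -1.0 kcal/mol for four in five; this step's own correction lies inside that range.

The finer rule puts the reaction energy with zero-point energy of a further step of the class at its electronic reaction energy less 1.2 kcal/mol, margin 0.5 kcal/mol (how far that range reaches from its median); both margins are on the correction between the two kinds of energy, neither on the level's own error.

For this step the count of molecules alone leads to -35.0 kcal/mol, the calculation to -32.7 kcal/mol: a gap of 2.3 kcal/mol, outside the count's margin of 1.4 kcal/mol.

The class's rule, worked likewise: -31.2 kcal/mol less 1.2 kcal/mol gives -32.4 kcal/mol, 0.3 kcal/mol from the computed -32.7 kcal/mol, inside the class's margin of 0.5 kcal/mol; the nearer estimate is the class's.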